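The question is which bonds change when the diazo compound and the terminal alkyne below combine, and how high the barrier of that step is.

In `COC(=O)[C:4](C#N)=[N+:5]=[N-:1]`, C4 carries an ester group and a cyano group and has no hydrogen. C4 is double-bonded to N5, which bears the formal positive charge, and N5 is double-bonded to the end atom N1, which bears the formal negative charge. In `CC[C:2]#[CH:3]`, C2 carries an ethyl group, C3 carries one hydrogen, and a triple bond joins the two. The chain of C4, N5 and N1 thus has two ends, C4 and N1, and the triple bond has two ends, C2 and C3.

The product gives the pairing of these ends: `CC[C:2]1=[CH:3][N:1]=[N:5][C@:4]1(C#N)C(=O)OC`. Here C4 is bonded to C2, the carbon with the ethyl group, and N1 is bonded to C3, the carbon with the hydrogen. As drawn, the product has a ring of five atoms, running C2, C3, N1, N5, C4 and back to C2. Every atom of both starting molecules stays in it. Two bonds form, C4-C2 and N1-C3. No bond breaks outright: C4-N5 drops to a single bond and C2-C3 drops to a double bond. N5-N1 is drawn double on both sides of the arrow. The formal charges on N5 and N1 are gone from the drawn product. C4 ends up with four different neighbours, the ester group, the cyano group, N5 and C2, and the drawing gives it a defined configuration. The cyano group holds a triple bond of its own, and it stands unchanged in the product, as does the ester group. In the calculation, the saddle point has the reacting atoms in a ring of five atoms, with the ester carbonyl group turned s-trans to the reacting C4-N5 double bond.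

Energies are electronic, at B3LYP-D3(BJ)/def2-SVP; the barrier is counted from the complex of the two partners; each number in a solvent rests on single points at the gas-phase geometries and is set against the gas phase; 0.5 kcal/mol or less counts as about the same. For this step the calculation gives a barrier of 22.7 kcal/mol in the gas phase. For acetonitrile, the conductor-like model raises the barrier by 1.2 kcal/mol; SMD raises it by 0.9 kcal/mol. For toluene, the conductor-like model raises the barrier by 0.6 kcal/mol; SMD raises it by 0.3 kcal/mol: the second counts as about the same as in the gas phase. Acetonitrile leaves the barrier 0.6 kcal/mol above where toluene leaves it, both in the conductor-like model. By charge is meant the IAO charge. The labelled atoms are C4, N5 and N1 of the diazo unit and C2 and C3 of the alkyne, and at them C4-C2 and N1-C3 form, C4-N5 drops to a single bond and C2-C3 drops to a double bond. At the transition state the labelled atoms bear 0.27 e less charge, signs aside, than at the reactant end of the path. Of every 100 steps computed alike whose labelled atoms bear over 0.10 e less charge, signs aside, at the transition state, acetonitrile in the conductor-like model lowers the barrier in 31, leaves it about the same in 36 and raises it in 33: this step is one of the 33 with the higher barrier; in SMD acetonitrile raises this step's barrier.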